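`CC(C)C[C:4](=[O:9])[CH:7]=[C:3]=[O:6].CO[C:2]#[CH:5]>>CO[c:2]1[o:9][c:4](CC(C)C)[cH:7][c:3](=[O:6])[cH:5]1`

`CC(C)C[C:4](=[O:9])[CH:7]=[C:3]=[O:6].C[C:2]#[CH:5]>>CC(C)C[c:4]1[o:9][c:2](C)[cH:5][c:3](=[O:6])[cH:7]1`

The two reactions shown share their class: either one, taken from left to right as drawn, is a [4+2] cycloaddition of an alpha-oxoketene with an alkyne to a 4H-pyran-4-one. The methoxy member and the methyl member start from the same alpha-oxoketene: C4 carries the isobutyl group and a double bond to O9, C4 is joined to C7, C7 is doubly bonded to C3, and C3 is doubly bonded to O6. Beside it on the left-hand side of each reaction stands a terminal alkyne, with a triple bond between C2 and C5 and a hydrogen on C5. The right-hand side of each reaction is a single molecule, with a six-membered ring of O9, C2, C5, C3, C7 and C4; O6 is the carbonyl oxygen on C3. Two bonds form in both reactions: O9-C2 and C3-C5. No two atoms bonded on the left-hand side are separated on the right-hand side. O9-C4 drops to a single bond, C7-C3 drops to a single bond, C4-C7 rises to a double bond, and the triple bond C2-C5 becomes a double bond. The one group changed is the substituent on C2: a methoxy group, bonded through its oxygen, in the methoxy member, and a methyl group in the methyl member. On the left-hand side it sits on the alkyne carbon C2, on the right-hand side on the same atom as the ring carbon between O9 and C5: directly on an atom whose bonds change.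

The four numbers rest on the structures optimised at B3LYP-D3(BJ)/def2-SVP; what is compared throughout is the electronic reaction energy in the gas phase; both reaction energies are defined alike: the difference between the separate, relaxed molecules of the two sides, with the left-hand side subtracted; lower means more negative or less positive, and a lower member is named only where the two differ by more than 1.0 kcal/mol. Taken at M06-2X/def2-TZVP, the reaction energy is -69.2 kcal/mol in the methoxy member's case and -58.1 kcal/mol in the methyl member's: the methoxy member is lower in reaction energy by 11.1 kcal/mol. The methoxy member has a reaction energy of -70.4 kcal/mol at ωB97M-V/def2-TZVP, the methyl member one of -58.5 kcal/mol: a difference of 11.9 kcal/mol, and the methoxy member lies lower. The difference, the methyl member's reaction energy less the methoxy member's, is what a formal exchange would cost or give: the methyl member's reaction forwards together with the methoxy member's backwards. From M06-2X/def2-TZVP to ωB97M-V/def2-TZVP, -1.2 kcal/mol is the shift of the methoxy member's reaction energy and -0.4 kcal/mol that of the methyl member's; that takes the difference from +11.1 kcal/mol to +11.9 kcal/mol: a change of 0.8 kcal/mol. For this class the count runs over 335 pairs, which draw on 231 reactions: the median shift of a reaction energy is 0.5 kcal/mol in size, the median change of a difference 0.3 kcal/mol; eight in ten differences change by 0.6 kcal/mol or less; a lower member can be named at M06-2X/def2-TZVP in 215 pairs: at ωB97M-V/def2-TZVP the same member is lower in 203, the other in none, and the call is too close in 12; the pairs counted for the class include this pair. In the case of one more pair from this class, estimate the difference at ωB97M-V/def2-TZVP by the one at M06-2X/def2-TZVP; eight times out of ten the two lie within 0.6 kcal/mol; the lower member stays the lower in 203 of 215 pairs that can be ranked; a difference changes by 0.3 kcal/mol in the median, a reaction energy on its own shifts by 0.5 kcal/mol: more, though not twice as much; what is measured is the change of level, not the error of either level. This pair: a change of 0.8 kcal/mol in the difference, outside the 0.6 kcal/mol that covers eight pairs in ten; the ranking is the same both times: the methoxy member lies lower at M06-2X/def2-TZVP and at ωB97M-V/def2-TZVP.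

How often such an estimate holds was counted on some computed cases of the class; for further cases it may hold less often.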